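`C[CH:6]=[N+:4]=[N-:2].COC[C:3]#[N:9]>>COC[C:3]1=[N:9][N:2]=[N:4][C@H:6]1C`

`[CH2:6]=[N+:4]=[N-:2].COC[C:3]#[N:9]>>COC[C:3]1=[N:9][N:2]=[N:4][CH2:6]1`

Taken from left to right as drawn, each of the two reactions is a 1,3-dipolar cycloaddition of a diazo compound to a cyano group.

Common to both reactions is the partner `COC[C:3]#[N:9]`, which brings the cyano group, C3-N9, to the left-hand side. Beside it stands a diazo compound with the atoms C6, N4 and N2 in a row: `C[CH:6]=[N+:4]=[N-:2]` in the methyl member, `[CH2:6]=[N+:4]=[N-:2]` in the hydrogen member. The right-hand side of each reaction is a single molecule with a ring of five atoms, C3, N9, N2, N4 and C6: `COC[C:3]1=[N:9][N:2]=[N:4][C@H:6]1C` in the methyl member, `COC[C:3]1=[N:9][N:2]=[N:4][CH2:6]1` in the hydrogen member. Two bonds stand there that the left-hand side lacks, the new bonds C6-C3 and N2-N9. No pair of bonded atoms comes apart. C3-N9 drops to a double bond, and C6-N4 drops to a single bond. The one group changed is the group on C6, methyl in the methyl member and hydrogen in the hydrogen member. On both sides of each reaction it sits directly on C6, an atom whose bonds change.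

Which member has the lower, that is the more negative, reaction energy is said only for differences above 1.0 kcal/mol; what is compared throughout is the electronic reaction energy at B3LYP-D3(BJ)/def2-SVP; structures are not part of the comparison: reactants and products are the gas-phase ones in both media; either member's reaction energy is a difference between the separate, relaxed molecules of the two sides: right-hand side less left-hand side.

For the reaction energy in the gas phase the calculation returns -16.0 kcal/mol for the methyl member and -13.8 kcal/mol for the hydrogen member; the methyl member's reaction energy is the lower of the two, by 2.2 kcal/mol.

In a conductor-like polarizable continuum model of toluene the methyl member shows a reaction energy of -16.3 kcal/mol, the hydrogen member one of -14.3 kcal/mol: the methyl member is lower in reaction energy by 2.0 kcal/mol.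

The difference, the hydrogen member's reaction energy less the methyl member's, is what a formal exchange would cost or give: the hydrogen member's reaction forwards together with the methyl member's backwards.

As the medium changes, the methyl member's reaction energy shifts by -0.3 kcal/mol, the hydrogen member's by -0.5 kcal/mol; the difference reads +2.2 kcal/mol in the gas phase and +2.0 kcal/mol in the conductor-like model of toluene and so changes by 0.2 kcal/mol.

Within the class (50 counted pairs from 40 reactions), one reaction energy shifts by 0.7 kcal/mol and a pair's difference by 0.5 kcal/mol (median sizes); in eight pairs out of ten the difference changes by 1.3 kcal/mol at most; a lower member is named in the gas phase in 41 pairs; in the conductor-like model of toluene that member stays lower in 32, gives way in none, and the call is too close in 9; the pairs counted for the class include this pair.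

Looking ahead to the next pair of this class, take the difference as it stands in the gas phase and use that value in the conductor-like model of toluene: eight pairs out of ten stay within 1.3 kcal/mol; the ranking is kept in 32 of 41 ranked pairs; for a single reaction energy the median shift is 0.7 kcal/mol: above a difference's 0.5 kcal/mol, yet under twice that; agreement between the two settings is counted; the accuracy of the continuum model is a separate matter.

Held against that rule, this pair's difference changes by 0.2 kcal/mol, within the rule's 1.3 kcal/mol; and the methyl member keeps the lower reaction energy from the gas phase to the conductor-like model of toluene.

How often such an estimate holds was counted on some computed cases of the class; for further cases it may hold less often.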